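Look at the step as drawn: `[N-:3]=[N+:5]=[O:4].C[C:2](CC#N)=[CH2:9]>>C[C@@:2]1(CC#N)[O:4][N:5]=[N:3][CH2:9]1`. Start with the alkene. C2 carries a methyl group and a methylene that in turn holds a cyano group, while C9 is a methylene end with two hydrogens and no other group. And the other partner, `[N-:3]=[N+:5]=[O:4]`? It is a chain of three atoms: N3 at one end with a formal negative charge, N5 in the middle with a formal positive charge, O4 at the other end. Which atom meets which carbon? The labels tell you: O4 goes to C2, the carbon with the two groups, and N3 goes to the methylene end C9. Two bonds form, O4-C2 and N3-C9. In the same step, C2-C9 drops to a single bond, and so does O4-N5.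

As drawn, from left to right, this step is a 1,3-dipolar cycloaddition of nitrous oxide to an alkene. At the saddle point the reacting atoms form a ring of five atoms. That saddle point and the minima on both sides were optimised at B3LYP-D3(BJ)/def2-SVP, and every other level you meet here is a single point on those geometries. Two questions are open. How high is the barrier at the level of the geometries? And how far does the number differ at the other levels?

Before you read any energy, one convention: unless the sentence names something else, read every energy as electronic energy at B3LYP-D3(BJ)/def2-SVP in the gas phase and every barrier as measured from the separated molecules. The calculation gives a barrier of 23.2 kcal/mol in electronic energy above the separated molecules at B3LYP-D3(BJ)/def2-SVP in the gas phase. For the step from one side to the other, you have a reaction energy that comes to -8.9 kcal/mol in electronic energy between the separate, relaxed molecules of the two sides at B3LYP-D3(BJ)/def2-SVP in the gas phase.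

Now take the other levels, one after another. What does PBE0-D3(BJ)/def2-TZVP give for this saddle point? You find a barrier of 26.4 kcal/mol in electronic energy above the separated molecules at PBE0-D3(BJ)/def2-TZVP//B3LYP-D3(BJ)/def2-SVP in the gas phase. And the two sides of the step? Here you read a reaction energy that comes to -11.6 kcal/mol in electronic energy between the separate, relaxed molecules of the two sides at PBE0-D3(BJ)/def2-TZVP//B3LYP-D3(BJ)/def2-SVP in the gas phase. Set that barrier beside the one you started from. In electronic energy in the gas phase, the change from B3LYP-D3(BJ)/def2-SVP to PBE0-D3(BJ)/def2-TZVP//B3LYP-D3(BJ)/def2-SVP raises the barrier, counted from the separated molecules, by 3.2 kcal/mol.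

Next, M06-2X/def2-TZVP. What stands there for the saddle point? This single point yields a barrier of 31.5 kcal/mol in electronic energy above the separated molecules at M06-2X/def2-TZVP//B3LYP-D3(BJ)/def2-SVP in the gas phase. For the two sides, you get a reaction energy that comes to -11.2 kcal/mol in electronic energy between the separate, relaxed molecules of the two sides at M06-2X/def2-TZVP//B3LYP-D3(BJ)/def2-SVP in the gas phase. How far is that barrier from the starting number? In electronic energy in the gas phase, the change from B3LYP-D3(BJ)/def2-SVP to M06-2X/def2-TZVP//B3LYP-D3(BJ)/def2-SVP raises the barrier, counted from the separated molecules, by 8.3 kcal/mol.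

That leaves ωB97X-D/def2-TZVP. Its single point comes out with a barrier of 31.6 kcal/mol in electronic energy above the separated molecules at ωB97X-D/def2-TZVP//B3LYP-D3(BJ)/def2-SVP in the gas phase. The two sides of the step stand at a reaction energy that comes to -9.0 kcal/mol in electronic energy between the separate, relaxed molecules of the two sides at ωB97X-D/def2-TZVP//B3LYP-D3(BJ)/def2-SVP in the gas phase. And the distance from the starting number? In electronic energy in the gas phase, the change from B3LYP-D3(BJ)/def2-SVP to ωB97X-D/def2-TZVP//B3LYP-D3(BJ)/def2-SVP raises the barrier, counted from the separated molecules, by 8.4 kcal/mol.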